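Question: for the addition of the azide `[N-:5]=[N+:9]=[N:2]c1ccc(C(F)(F)F)cc1` to the alkene `[CH2:3]=[CH:7]C(N)=O`, follow the bond changes along the reaction path, locate the transition state on it and give the barrier.

Two new bonds have to be made. N2-C3 forms between the azide nitrogen that carries the aryl ring and the methylene end of the alkene. N5-C7 forms between the terminal azide nitrogen and the alkene carbon that carries the amide group. No bond is broken outright. C3-C7 and N2-N9 each drop to a single bond, and the azide chain of N2, N9 and N5 stays connected and ends up inside the product. With the labels in place the reaction is `FC(F)(F)c1ccc([N:2]=[N+:9]=[N-:5])cc1.NC(=O)[CH:7]=[CH2:3]>>NC(=O)[C@H:7]1[N:5]=[N:9][N:2](c2ccc(C(F)(F)F)cc2)[CH2:3]1`. The product `NC(=O)[C@@H:7]1[CH2:3][N:2](c2ccc(C(F)(F)F)cc2)[N:9]=[N:5]1` contains a ring of five atoms, made up of N2, N9, N5, C7 and C3. The aryl group with its trifluoromethyl substituent remains on N2, and the amide group remains on C7, which becomes a stereocentre. At the transition state the reacting atoms likewise form a ring of five atoms, and the amide carbonyl group there is s-cis to the reacting C3-C7 double bond.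

Four things are open. Do the bond changes run in a single sweep or in separate phases? Where on the path does the transition state lie? How do the two new bonds compare at that place? How high is the barrier?

Two conventions come in ahead of the numbers. On the energies: unless something else is named, an energy here is an electronic energy at B3LYP-D3(BJ)/def2-SVP in the gas phase, and a barrier is counted from the complex of the two partners. On the bonds: the bond orders are of Wiberg's kind, in the IAO basis.

The walk starts near the reactant end, and the things to look at are the two gaps that must close, nitrogen to carbon on either side of the nascent ring. In the calculation, at 26% of the stretch of the path in which the bonds change the electronic energy at B3LYP-D3(BJ)/def2-SVP in the gas phase is 15.9 kcal/mol above the complex of the two partners, with N2-C3 at 2.28 Å (bond order 0.17), N5-C7 at 2.43 Å (0.14).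

As for the course of the path as a whole, along the path the bonds change in one stage.

The next thing to find is the top of the energy profile. According to the computed path, the transition state comes at 45% of the stretch of the path in which the bonds change. On the character of that saddle point, judged by how far the bond changes have come, the transition state is early. On the comparison of the two new bonds, at the transition state, N2-C3 and N5-C7 are about equally far along.

Now move on along the path toward the product and look again at the same two distances, at their bond orders and at the energy. There, at 51% of the stretch of the path in which the bonds change the electronic energy at B3LYP-D3(BJ)/def2-SVP in the gas phase is 18.2 kcal/mol above the complex of the two partners, with N2-C3 at 2.04 Å (bond order 0.43), N5-C7 at 2.14 Å (0.40).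

Where does each new bond pass the midpoint of its own change? For the bond at the methylene end, N2-C3 reaches half of its change at 55% of the stretch of the path in which the bonds change. For the bond at the carbon bearing the amide group, N5-C7 reaches half of its change at 58% of that stretch.

What remains is the height of the climb. The path itself yields a barrier in electronic energy above the complex of the two partners at B3LYP-D3(BJ)/def2-SVP in the gas phase that comes to 18.6 kcal/mol. A single-point evaluation on the same geometries returns a barrier in electronic energy above the complex of the two partners at ωB97M-V/def2-TZVP//B3LYP-D3(BJ)/def2-SVP in the gas phase that comes to 22.2 kcal/mol.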